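`COc1ccc([CH:6]=[N+:8]=[N-:1])cc1.FC(F)C[C:7]#[CH:4]`

Start with the ring of five atoms in which the bonds change: C6, N8, N1, C4 and C7, taken in that sequence around the ring. You will find all five in the reaction as drawn, where each reacting atom carries its label: `COc1ccc([CH:6]=[N+:8]=[N-:1])cc1.FC(F)C[C:7]#[CH:4]>>COc1ccc([C@H:6]2[N:8]=[N:1][CH:4]=[C:7]2CC(F)F)cc1`. As drawn, from left to right, this step is a 1,3-dipolar cycloaddition of a diazo compound to an alkyne.

Read the left side with care. In the diazo compound, C6 carries one hydrogen and the aromatic ring with its methoxy group in the para position. C6 is joined to N8, and N8 is joined to the terminal N1. Formally, N8 bears the plus charge and N1 the minus charge. In the alkyne, C4 is the terminal carbon with its one hydrogen, and C7 carries the chain that ends in the difluoromethyl group.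

On the right of the arrow the two molecules have become one, with a ring of five atoms that holds both nitrogens. Two bonds form: C6-C7 joins the carbon of the diazo unit to the inner alkyne carbon, and N1-C4 joins the terminal nitrogen to the terminal alkyne carbon. C6-N8 is drawn double on the left and single on the right, and C7-C4 is drawn triple on the left and double on the right. N8 and N1 stay joined in the ring. C6 keeps its hydrogen and its aromatic ring and now stands between N8 and C7, C4 keeps its hydrogen, and C7 keeps its chain.

You now have all that the drawing can tell you, and the rest comes from the calculation. Two conventions hold from here on: unless something else is named, barriers are counted from the complex of the two partners and given in electronic energy, in the gas phase, at B3LYP-D3(BJ)/def2-SVP, and the bond orders are of Wiberg's kind, in the IAO basis.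

Keep your eye on two pairs of atoms, C6 with C7 and N1 with C4. The point at 26% of the stretch of the path in which the bonds change has an electronic energy at B3LYP-D3(BJ)/def2-SVP in the gas phase of 20.3 kcal/mol above the complex of the two partners, with 2.35 Å for C6-C7 (bond order 0.20), 2.33 Å for N1-C4 (0.20).

Where does the transition state lie? 34% of the stretch of the path in which the bonds change lies before the transition state. How far have the bond changes come there? Judged by how far the bond changes have come at the transition state, 27% on average (under 40% early, over 60% late), the transition state is early; the per cent of the stretch says where it lies on the way, which is another measure. And how high does it stand? The calculation gives a barrier of 21.0 kcal/mol above the complex of the two partners, in electronic energy at B3LYP-D3(BJ)/def2-SVP in the gas phase, and beside it stands a barrier of 21.8 kcal/mol above the complex of the two partners, in electronic energy at ωB97M-V/def2-TZVP//B3LYP-D3(BJ)/def2-SVP in the gas phase. The path has a single stage.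

Return now to C6 and C7, and to N1 and C4, the atoms of the two new bonds. The point at 75% of the stretch of the path in which the bonds change has an electronic energy at B3LYP-D3(BJ)/def2-SVP in the gas phase of 6.6 kcal/mol below the complex of the two partners, with 1.77 Å for C6-C7 (bond order 0.83), 1.83 Å for N1-C4 (0.79). The point at 75% of that stretch is not the path's end: its energy stands 34.7 kcal/mol above the minimum at the product end of the path. The step has a reaction energy that comes to -41.3 kcal/mol between the minima at the two ends of the path, in electronic energy at B3LYP-D3(BJ)/def2-SVP in the gas phase.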